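I start with what is drawn. The reactant is `OO/[N:2]=[CH:9]\O`. C9 carries a hydroxyl group and the hydrogen H9. N2 is joined to C9 by a double bond and carries a hydroperoxy group. The product is `[H]/[O+]=[C-:9]\[NH:2]OO`. There the former H9 sits on N2, the link between N2 and C9 is drawn single, the link between C9 and its oxygen is now drawn double, and C9 has only two neighbours left, the nitrogen and the oxygen of the hydroxyl group. As drawn, that oxygen bears a formal positive charge and C9 a formal negative one.

Now the bonds. C9-H9 breaks. N2-H9 forms. The hydrogen goes from one atom to its direct neighbour. Nothing else is exchanged.

What would one expect from the structures alone? The forecaster pictured H9 bridging C9 and N2 in a tight three-center arrangement. It reasoned that such a shift should be very costly, because the pi bond would be given up while the hydrogen bridges. The forecaster judged the product to lie well above the reactant. From that it inferred that the transition state should come late on the path. The forecaster thought that C9-H9 would then be the bond that has changed more, so its cleavage should come before the making of N2-H9. It expected no intermediate and no shoulder, just one passage over one saddle.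

Now I walk the path. I fix my conventions before any number appears. On energies: unless something else is named, an energy here is an electronic energy at B3LYP-D3(BJ)/def2-SVP in the gas phase, and a barrier is counted from the minimum at the reactant end of the path. On bonds: bond orders are Wiberg bond orders in the IAO basis and charges are IAO charges.

I begin near the reactant end and look at where H9 stands between its two partners. In the calculation, 8% into the stretch of the path in which the bonds change, the electronic energy at B3LYP-D3(BJ)/def2-SVP in the gas phase stands at 44.6 kcal/mol above the minimum at the reactant end of the path; N2-H9 is 1.60 Å long (bond order 0.06), C9-H9 is 1.16 Å long (0.83).

Next I want the top. How high is it? The path's own summit gives a barrier in electronic energy above the minimum at the reactant end of the path at B3LYP-D3(BJ)/def2-SVP in the gas phase that comes to 72.8 kcal/mol. On the same geometries, a second treatment yields a barrier in electronic energy above the minimum at the reactant end of the path at ωB97M-V/def2-TZVP//B3LYP-D3(BJ)/def2-SVP in the gas phase that comes to 69.9 kcal/mol. As to the height, the blind forecast of 72.0 kcal/mol for the barrier in electronic energy above the minimum at the reactant end of the path at B3LYP-D3(BJ)/def2-SVP in the gas phase lies 0.8 kcal/mol under the calculated value and counts as a hit.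

Where on the path does that summit sit? Computed, the transition state lies at 51% of the stretch of the path in which the bonds change. Regarding its position, the blind forecast that the transition state would be late does not hold: judged by how far the bond changes have come, the transition state is central.

Then I ask how the two bonds share the work. I take each bond's midpoint of change. For the bond to carbon, C9-H9 is half changed at 47% of the stretch of the path in which the bonds change. For the bond to nitrogen, N2-H9 is half changed at 51% of that stretch. On the sequence, the blind forecast that C9-H9 would change before N2-H9 along the path stays open: the calculation does not settle it.

I move past the summit, toward the product end, and look again at H9 and its two distances. Here 72% into the stretch of the path in which the bonds change, the electronic energy at B3LYP-D3(BJ)/def2-SVP in the gas phase stands at 66.4 kcal/mol above the minimum at the reactant end of the path; N2-H9 is 1.12 Å long (bond order 0.68), C9-H9 is 1.52 Å long (0.17).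

One question is left: how many stages does the path have? The blind forecast that the path would run in one stage holds: the path has a single stage.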